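Which groups sit on or next to the reacting atoms of `COC(=O)[C:4](C#N)=[N+:7]=[N-:8].CC[C:5]#[CH:3]>>CC[C:5]1=[CH:3][N:8]=[N:7][C@:4]1(C#N)C(=O)OC`?

As drawn, from left to right, this step is a 1,3-dipolar cycloaddition of a diazo compound to an alkyne.

In the diazo compound, C4 carries three groups: a methyl ester group, a cyano group and the diazo unit, attached through N7. C4 bears no hydrogen. N7 carries the formal positive charge, and N8, the end atom of the unit, carries the formal negative charge. In the alkyne, C3 is the end carbon of the triple bond and bears one hydrogen. C5 is the other carbon of that triple bond and bears an ethyl group.

Which atoms become joined? Two bonds form, and they link the two ends of the chain C4, N7, N8 to the two alkyne carbons. C4-C5 is a new bond, and N8-C3 is a new bond. This pairing places the carbon with the ester and cyano groups beside the carbon with the ethyl group, and it places the end nitrogen beside the carbon with the hydrogen.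

Which of the drawn bonds change their order? C4-N7 drops to a single bond. C5-C3 drops to a double bond. N7-N8 is drawn as a double bond on both sides of the arrow.

What is new in the product? A ring closes through C4, C5, C3, N8 and N7, and the formal charges are gone. C4 now bears the ester group, the cyano group, N7 and C5, and it is drawn as a stereocentre.

Electronic energies in the gas phase, barriers from the separated molecules; both levels on geometries from B3LYP-D3(BJ)/def2-SVP. From B3LYP-D3(BJ)/def2-SVP to B3LYP-D3(BJ)/def2-TZVP this step's barrier goes from 15.2 kcal/mol to 18.8 kcal/mol: by +3.6 kcal/mol. Of its class 226 steps are computed alike: for them that move has a median of +2.8 kcal/mol, and eight of ten lie between +1.8 kcal/mol and +4.6 kcal/mol: this step lies inside that span. What to allow for on a next step of this class computed alike: 1.8 kcal/mol around the barrier at B3LYP-D3(BJ)/def2-SVP with the class's median added, as in eight of ten or more of these steps. This step's own sum, 18.0 kcal/mol, misses its barrier at B3LYP-D3(BJ)/def2-TZVP by 0.8 kcal/mol: within the allowance.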